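On seeing `[CH:4]#[N+:1][CH2-:6].CCO[C:9]1=[CH:5]CCCC1>>CCO[C@@:9]12CCCC[C@@H:5]1[CH2:6][N:1]=[CH:4]2`, the forecaster thought of a highly reactive dipole with a carbene-like end at C4 and a carbanion-like end at C6 that would meet a polarized double bond.

As drawn, from left to right, this step is a 1,3-dipolar cycloaddition of a nitrile ylide to an alkene. Partner A is `[CH:4]#[N+:1][CH2-:6]`, which bears N1, C4 and C6, and partner B is `CCO[C:9]1=[CH:5]CCCC1`, which bears C5 and C9. Read off the drawing, partner A is a chain of three atoms, C4, N1 and C6, with a formal positive charge on N1 and a formal negative charge on C6. Partner B is built on a six-membered ring. Its ethoxy group stands on C9, and C5 is the other carbon of the double bond. Two bonds form, C4-C9 and C6-C5. C9-C5 drops to a single bond, and N1-C4 drops from a triple to a double bond. The product holds a five-membered ring fused to a six-membered ring, and it carries no formal charge.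

How high should the climb be? The forecaster reasoned that partner A sat high in energy and that its frontier orbitals lay close to those of partner B. That should keep the barrier from the separated molecules down. The forecaster argued that the ethoxy group would raise the acceptor orbital of partner B. It also reasoned that reaching C9 would carry a real cost, since C9 had to become a fully substituted carbon. Both effects should push the barrier up again. The forecaster expected a barrier set by this balance.

Which of the two new contacts should be the tighter? The forecaster assumed that C4 would lead the bonding even with C9 as its target. It reasoned that this contact would carry most of the stabilizing orbital interaction. C4-C9 should therefore be the shorter of the two at the transition state, and C6-C5 should stay longer.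

Where on the path should the transition state lie? The forecaster expected both distances to stay well above their final values. It pictured the dipole still close to its linear form. An early transition state should come from those two points.

Now the energy of the saddle point. Here the level is ωB97M-V/def2-TZVP//B3LYP-D3(BJ)/def2-SVP in the gas phase, energies are told in electronic energy with zero-point energy and a barrier is measured from the separated molecules, save where something else is named. For the height itself, the barrier in electronic energy with zero-point energy above the separated molecules in the gas phase, always with the saddle point and the minima on both sides as optimised at B3LYP-D3(BJ)/def2-SVP, comes to 14.7 kcal/mol at B3LYP-D3(BJ)/def2-SVP, 16.8 kcal/mol at B3LYP-D3(BJ)/def2-TZVP, 14.5 kcal/mol at PBE0-D3(BJ)/def2-SVP, 19.4 kcal/mol at ωB97X-D/def2-TZVP and 17.7 kcal/mol at ωB97M-V/def2-TZVP. The blind forecast of 9.0 kcal/mol for the barrier in electronic energy with zero-point energy above the separated molecules at ωB97M-V/def2-TZVP//B3LYP-D3(BJ)/def2-SVP in the gas phase turned out 8.7 kcal/mol too low.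

What lies beyond the saddle point? The far side of the path ends at a reaction energy of -62.9 kcal/mol at ωB97M-V/def2-TZVP//B3LYP-D3(BJ)/def2-SVP in the gas phase, in electronic energy with zero-point energy, between the separate, relaxed molecules of the two sides. Along the path the bonds change in one stage.

What does a surrounding medium do to the climb? At B3LYP-D3(BJ)/def2-SVP, in electronic energy, the SMD (solvation model based on density) continuum model of toluene in place of the gas phase raises the barrier, counted from the separated molecules, by 1.5 kcal/mol. With the same model and the second solvent, at B3LYP-D3(BJ)/def2-SVP, in electronic energy, the SMD (solvation model based on density) continuum model of acetonitrile in place of the gas phase raises the barrier, counted from the separated molecules, by 2.3 kcal/mol.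

Which pairing of frontier orbitals stands closer across the two separate partners? The gap from the HOMO of partner A to the LUMO of partner B at B3LYP-D3(BJ)/def2-SVP, 6.8 eV, is larger than the gap from the HOMO of partner B to the LUMO of partner A at B3LYP-D3(BJ)/def2-SVP, 5.3 eV.

Then the geometry of the saddle point, one contact at a time. The optimised structure has C4-C9 measuring 2.47 Å at the transition state, on the way to C4-C9 measuring 1.53 Å at the product end of the path. The blind forecast of 2.28 Å for C4-C9 at the transition state turned out 0.19 Å too short.

The other contact belongs to the methylene end of partner A and to C5 of partner B. Here the structure has C6-C5 measuring 2.38 Å, on the way to C6-C5 measuring 1.55 Å at the product end of the path. The blind forecast of 2.50 Å for C6-C5 at the transition state turned out 0.12 Å too long, which counts as a hit. Side by side, C4-C9 at the transition state, 2.47 Å, is longer than C6-C5, 2.38 Å. The blind forecast that C4-C9 would be the shorter of the two does not hold.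

What remains is the bonding at that same point. By bond order is meant the Wiberg bond order in the IAO basis, by charge the IAO charge, at B3LYP-D3(BJ)/def2-SVP. The two new contacts carry a C4-C9 bond order of 0.22 at the transition state and a C6-C5 bond order of 0.28. Beside them stand a C9-C5 bond order of 1.53 and an N1-C6 bond order of 1.44. C4-C9 stands at 23% of its change in bond order, and C6-C5 stands at 28% of its change in bond order. At the transition state, C6-C5 and C4-C9 are about equally far along. The two forming bonds have made 26% of their change in bond order on average at the transition state. The blind forecast that the transition state would be early holds: the transition state is early.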